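For the single step `C[C@@H:9]1[C:2](=[O:5])[CH2:6][CH2:8]1>>[O+:5]#[C-:2].C/[CH:9]=[CH:8]/[CH3:6]`, how high is the barrier and what does the transition state look like?

The forecaster could see the structures, the bonds that change, the level and the medium, but it could see no number of the calculation. The drawn reactant is the ketone `C[C@H:9]1[CH2:8][CH2:6][C:2]1=[O:5]`, a four-membered ring of C2, C6, C8 and C9, with O5 on C2 and the methyl group on C9. C6-C2 and C9-C2 break, so C2 leaves with O5 as carbon monoxide. H8 passes from C8 to C6, where C6-H8 forms, and C9-C8 rises to a double bond and C2-O5 to a triple bond, which gives the alkene `C/C=C/C` beside `[C-]#[O+]`.

The forecaster reasoned that this asks a great deal of one transition state. It argued that two carbon-carbon bonds would be cleaving while a hydrogen migrated to a carbon that was itself being released. The forecaster assumed that the new double bond could form only once both ring bonds had loosened. The forecaster judged that the hydrogen would have to cross a ring edge while the ring opened, in a poorly aligned geometry with many centres. It expected a barrier in the range of concerted thermal extrusions that lack good orbital assistance. The forecaster thought that the products would gain their stability only once the ring bonds were largely gone and the hydrogen transfer had progressed. It concluded that the transition state would be late. The forecaster pictured C9-C2 as stretched and C8-H8 as already elongated, with H8 bridging toward C6.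

Now for the answer, beginning with the energy: barriers are counted from the minimum at the reactant end of the path; unless something else is named they are given in electronic energy, in the gas phase, at ωB97M-V/def2-TZVP//B3LYP-D3(BJ)/def2-SVP. The step costs a barrier of 86.9 kcal/mol in electronic energy above the minimum at the reactant end of the path at ωB97M-V/def2-TZVP//B3LYP-D3(BJ)/def2-SVP in the gas phase. The blind forecast of 68.0 kcal/mol for the barrier in electronic energy above the minimum at the reactant end of the path at ωB97M-V/def2-TZVP//B3LYP-D3(BJ)/def2-SVP in the gas phase lies 18.9 kcal/mol under the calculated value. The balance of the whole step is a reaction energy in electronic energy between the minima at the two ends of the path at ωB97M-V/def2-TZVP//B3LYP-D3(BJ)/def2-SVP in the gas phase that comes to 2.8 kcal/mol.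

The saddle point itself has a single imaginary frequency of 910i cm-1. Of the stretching of the four forming and breaking bonds in the imaginary mode, C6-H8 makes up 86%, and of the stretching of the four forming and breaking bonds in the imaginary mode, C8-H8 makes up 9%.

The migrating hydrogen comes next. The optimised reactant has C8-H8 at 1.10 Å at the reactant end of the path, and the saddle point has C8-H8 at 1.18 Å at the transition state. The forecast of 1.35 Å for C8-H8 is 0.17 Å longer than the calculated value.

On the ring side that carries the methyl group, the reactant has C9-C2 at 1.54 Å at the reactant end of the path, and the saddle point has C9-C2 at 2.54 Å at the transition state. The forecast of 2.25 Å for C9-C2 is 0.29 Å shorter than the calculated value.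

The two bonds at C6 complete the geometry, with C6-C2 at 2.38 Å and C6-H8 at 1.61 Å.

How far each bond has travelled is a question for the electron count, and here the charges are IAO charges and the bond orders are of Wiberg's kind, in the IAO basis, at B3LYP-D3(BJ)/def2-SVP. The two ring bonds on C2 show a bond order of 0.24 for C6-C2 at the transition state and a bond order of 0.19 for C9-C2. The bond order of C8-H8 at the transition state, 0.64, is larger than that of C9-C2, 0.19. The departing carbon goes from C2 with a charge of 0.39 e at the reactant end of the path to C2 with a charge of 0.13 e at the transition state. Measured as progress, C6-C2 has covered 75% of the way to its product bond order, and C9-C2 has covered 81% of the way to its product bond order. For the hydrogen, C6-H8 has covered 25% of the way to its product bond order, and C8-H8 has covered 33% of the way to its product bond order. Along the path C9-C2 changes before C6-H8, and along the path C6-C2 changes before C8-H8. The path runs in one stage. The four forming and breaking bonds have made 54% of their change in bond order on average at the transition state. The blind forecast that the transition state would be late does not hold: this is a central transition state.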